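`C=[C:5]([C:4](=[NH2+])O[CH2-:1])[CH3:8]`

C1-C8 forms and C8-C5 breaks in `C=[C:5]([C:4](=[NH2+])O[CH2-:1])[CH3:8]>>C=[C:5]=[C:4](N)O[CH2:1][CH3:8]`. The class of this step gathers steps that start from one molecule, drawn from a public data set and recomputed at one level, in each of which, as here, a carbon-carbon bond forms, a carbon-carbon bond breaks, a carbon-carbon single bond becomes a double bond and a carbon-nitrogen double bond becomes a single bond. The class takes in which changing bonds share an atom and leaves out all else in a structure; in size the members go up to 9 non-hydrogen atoms.

The reactant is a single neutral molecule with two formal charges on it. C1 is a methylene carbon with two hydrogens and a formal negative charge, and its one heavy neighbour is the oxygen that links it to C4. C4 bears that oxygen, C5 and a doubly bound nitrogen carrying two hydrogens and the formal positive charge. C5 bears C4, a terminal methylene through a double bond, and C8, a methyl carbon with three hydrogens. C8 is the atom that both bonds share. C4-C5 rises to a double bond. The product carries no formal charges. Its new bonds put an ethyl group on the oxygen, made of C1 and C8, and leave C5 with two double bonds, one to C4 and one to the terminal methylene, while C4 bears the oxygen and an amino group.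

One level throughout, B3LYP-D3(BJ)/def2-SVP, gas phase, geometries and harmonic frequencies included; in this class one molecule passes through the saddle point; each barrier is taken from the minimum at the reactant end of the path. A barrier with zero-point energy is the electronic barrier plus the change in the energy that vibrations retain at absolute zero. For this step the calculation gives 42.6 kcal/mol in electronic energy and 41.7 kcal/mol with zero-point energy: its correction is -0.9 kcal/mol. Counted over 35 of the class's steps, the correction has a median of -2.0 kcal/mol; the middle four fifths reach from -2.3 kcal/mol to -0.6 kcal/mol; the step told here lies inside that range. With only the electronic barrier of a further step in hand: take off 2.0 kcal/mol, keep 1.4 kcal/mol as margin; at least four of five counted steps lay inside. Checked on this step itself: 40.6 kcal/mol from the rule, 41.7 kcal/mol from the calculation, a distance of 1.1 kcal/mol, inside the margin.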